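How close can a forecast from the drawn structures alone come to the calculated numbers for this step?

Let me begin with what the forecaster could see, and what not: it saw the structures and the bonds that change, and it saw no calculated number. Here is the reaction it was looking at: `[CH2:4]([Br:3])CCC[N:8](Cc1ccccc1)[C@@H]1C[C@@H]([C@H]2COC(O2)(c2ccccc2)c2ccccc2)N(CC1)C(OCc1ccccc1)=O>>C1[C@@H](C[C@H](N(C1)C(=O)OCc1ccccc1)[C@H]1COC(c2ccccc2)(O1)c1ccccc1)[N+:8]1(Cc2ccccc2)CCC[CH2:4]1.[Br-:3]`

In kind, the step is a ring closure in which an amine expels bromide from its own chain.

Read the drawing with me. N8 carries a benzyl group, a ring carbon and a four-carbon chain. That chain has C4 at its tip, and C4 bears Br3. The bond N8-C4 forms and the bond C4-Br3 breaks. The product has a new five-membered ring around a positive nitrogen, and a bromide ion stands beside it.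

Now the forecaster's thinking. The forecaster reasoned that a neutral molecule giving a cation and an anion would separate charge in the gas phase. It reasoned that this should make the step slow. It expected a primary carbon, a good leaving group and a fairly strong amine to lower the cost. It thought the tether should spare the price of bringing the two reacting sites together. It expected a bent approach at C4 to add some cost. The forecaster weighed these effects and guessed a single figure for the barrier. For the transition state it expected a late structure much like an ion pair. It expected C4-Br3 to be stretched clearly beyond its normal length. It expected N8-C4 to be fairly advanced.

Now for the numbers.

The source of both energies and geometries is OrbMol v2, a neural network potential.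

Throughout what comes, counting starts at the starting minimum, with gas-phase free energy (1 atm, 298 K, low modes after Grimme).

The climb comes out as a barrier of 25.9 kcal/mol. The blind guess of 22.0 kcal/mol for the barrier turned out 3.9 kcal/mol too low. For the whole step, the computation shows a reaction energy that comes to 1.9 kcal/mol from the first minimum to the last, the products staying together as an ion pair. One initial conformer stands behind the barrier.

How far have the two bonds changed at the transition state? The Wiberg bond orders come from GFN2-xTB. The optimised structure shows N8-C4 with a bond order of 0.32 at the saddle and C4-Br3 with a bond order of 0.55.

Let us look at the lengths, taking the breaking bond here. The computed structures have a C4-Br3 length of 1.96 Å at the reactant end, and then C4-Br3 measuring 2.51 Å at the saddle point. The guess of 2.50 Å for C4-Br3 was 0.01 Å too short.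

The new bond comes next, with N8-C4 of length 1.52 Å in the path's last minimum and N8-C4 measuring 2.06 Å in the transition structure. The forecast of 2.10 Å for N8-C4 ended up 0.04 Å too long. The potential approximates ωB97M-V/def2-TZVPD. The uphill reaction energy belongs to the gas phase. A polar solvent stabilises the ammonium and bromide ions, and there such a ring closure runs downhill.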